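`[CH:4]#[N+:6][CH2-:2].C[C:3](C)=[N:9]C(F)(F)F`

What does one ethyl group on C4 do to the step that joins these two molecules?

The hydrogen member is `[CH:4]#[N+:6][CH2-:2].C[C:3](C)=[N:9]C(F)(F)F>>C[C:3]1(C)[CH:4]=[N:6][CH2:2][N:9]1C(F)(F)F`. The ethyl member is `CC[C:4]#[N+:6][CH2-:2].C[C:3](C)=[N:9]C(F)(F)F>>CC[C:4]1=[N:6][CH2:2][N:9](C(F)(F)F)[C:3]1(C)C`. In both, the partner with the carbon-nitrogen double bond carries two methyl groups on C3 and a trifluoromethyl group on N9. The other partner is a chain of C4, N6 and C2, with a methylene end at C2.

Two new bonds are drawn, C4-C3 and C2-N9, while C3-N9 drops to a single bond and C4-N6 drops from a triple to a double bond. The product holds a five-membered ring. The two members differ on C4 alone, where a hydrogen gives way to an ethyl group. C4 gains a bond in this step, and the group therefore sits directly on a reacting atom. C2 lies two bonds from C4, through N6.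

How high is the barrier in each member? Unless something else is named, an energy here is an electronic energy at ωB97M-V/def2-TZVP on geometries from B3LYP-D3(BJ)/def2-SVP in the gas phase, and a barrier is counted from the separated molecules. In the calculation, from the hydrogen member to the ethyl member the barrier in electronic energy above the separated molecules at ωB97M-V/def2-TZVP//B3LYP-D3(BJ)/def2-SVP in the gas phase goes down by 2.6 kcal/mol, from 1.8 kcal/mol to -0.8 kcal/mol.

Where on the path do the two saddle points stand? The transition state is early in both members. For what follows, the charges are IAO charges and the bond orders are of Wiberg's kind, in the IAO basis, at B3LYP-D3(BJ)/def2-SVP.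

The group stands on C4. The next bond to ask about is C4-C3, and then C2-N9, the bond at the other end of the chain. Which of the two has come further in each member? At the transition state of the hydrogen member, C4-C3 is further along than C2-N9, and at the transition state of the ethyl member, C2-N9 is less advanced than C4-C3.

How do the two members compare atom by atom and bond by bond? Set side by side, the two members are about the same in the share of its change in bond order that C4-C3 has made, the share of its change in bond order that C2-N9 has made, the charge on C2, the charge on C3 and the charge on N9, all at the transition state.

What charge, then, sits on C4, the atom that carries the group? The charge on C4 at the transition state of the hydrogen member, -0.09 e, is more negative than that at the transition state of the ethyl member, 0.06 e.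

Where does each step end once both new bonds are complete? For the whole step, the reaction energy in electronic energy between the separate, relaxed molecules of the two sides at ωB97M-V/def2-TZVP//B3LYP-D3(BJ)/def2-SVP in the gas phase for the hydrogen member, -67.0 kcal/mol, is higher than that for the ethyl member, -69.4 kcal/mol.

One question remains: how do the two barriers stand when the energies come from the method that gave the geometries? Here the barrier in electronic energy above the separated molecules at B3LYP-D3(BJ)/def2-SVP in the gas phase for the ethyl member, -4.0 kcal/mol, is lower than that for the hydrogen member, -1.0 kcal/mol.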